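`CO/[CH:8]=[CH:9]/CCC/[CH:4]=[CH:6]/[C:7](C(F)(F)F)=[CH2:2]`

Bonds to make: C2-C8 and C4-C9, two new carbon-carbon single bonds, in `CO/[CH:8]=[CH:9]/CCC/[CH:4]=[CH:6]/[C:7](C(F)(F)F)=[CH2:2]>>CO[C@H:8]1[CH2:2][C:7](C(F)(F)F)=[CH:6][C@@H:4]2CCC[C@@H:9]21`.

As drawn, from left to right, this step is an intramolecular Diels-Alder reaction.

Nothing breaks outright here; the other four changes are changes of order. The C2-C7 double bond drops to a single bond, the C6-C4 double bond drops to a single bond, and the C8-C9 double bond drops to a single bond, while C7-C6, single in the reactant, rises to a double bond.

The reactant is one open chain that holds every reacting atom. Reading from one end: C2 is a methylene end, double-bonded to C7. C7 carries the trifluoromethyl group and is joined by a single bond to C6. C6 is double-bonded to C4, and each of these two carbons bears one hydrogen. Those four carbons, C2 through C4, are the diene. From C4 a chain of three methylene groups runs to C9, and C9 is double-bonded to C8. C9 bears one hydrogen; C8 bears one hydrogen and the methoxy group. C8 and C9 are the dienophile, in the same molecule as the diene. The C6-C4 and C8-C9 double bonds are both drawn trans.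

The ends of the diene are C2 and C4. C2 bonds to the methoxy-bearing C8, and C4 bonds to C9, the carbon that carries the chain.

The product has two new rings sharing the C4-C9 bond: a six-membered ring with its double bond at C7-C6, the trifluoromethyl group on C7, and a five-membered ring closed through the three methylene groups. C8, with its methoxy group, is now a stereocentre, and so are C4 and C9, each bearing one hydrogen.

Both barriers count from the reactant at its lowest located minimum, at B3LYP-D3(BJ)/def2-SVP, with geometries and harmonic frequencies of that level, as an ideal gas at 298.15 K and 1 atm; in this class one molecule passes through the saddle point.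

A Gibbs free energy of activation adds to the electronic barrier the changes in zero-point energy, thermal enthalpy and, times minus the temperature, entropy.

23.8 kcal/mol in electronic energy, 26.5 kcal/mol in free energy: a correction of +2.7 kcal/mol.

By itself the entropy term is +3.6 kcal/mol: on one molecule's way to the saddle point, translation and nearly all rotation stay as they were.

338 reactions of the class are counted: their median correction is +4.1 kcal/mol, and four of five run from +2.8 kcal/mol to +5.1 kcal/mol; here it lies under that range.

A margin of 1.3 kcal/mol around the electronic barrier plus 4.1 kcal/mol took in at least four in five of these reactions: keep it for a further reaction.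

Here: 23.8 kcal/mol plus 4.1 kcal/mol makes 27.9 kcal/mol, against 26.5 kcal/mol computed: 1.4 kcal/mol apart, outside the margin.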